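`C[S@:7](=[O:3])[C@:5]1(c2ccco2)CCCC[CH2:4]1`

Bonds H4-O3, H4-C4 and C5-S7 are the ones to make and break in `C[S@:7](=[O:3])[C@:5]1(c2ccco2)CCCC[CH2:4]1>>C[S:7][OH:3].c1coc([C:5]2=[CH:4]CCCC2)c1`. As drawn, from left to right, this step is a sulfoxide syn elimination. H4-O3 is the one new bond on the product side. Two bonds are gone there: H4-C4 and C5-S7. The left side holds one molecule, a sulfoxide built on a cyclohexane ring. S7 is its sulfur, a stereocentre as drawn, with a methyl group on it, and O3 is the oxygen drawn double to S7. C5 is the ring carbon that carries S7, and it carries a furyl group as well, joined through the carbon next to the furan oxygen, so C5 has no hydrogen of its own. C4 is the ring methylene beside C5, and H4 is one of its two hydrogens. The right side holds two molecules. One is methanesulfenic acid: the former H4 sits on O3 as a hydroxyl hydrogen, O3 is singly bonded to S7, and S7 is no stereocentre there. The other is a cyclohexene carrying the furyl group: C4-C5 rises to a double bond, with the furyl group on C5 and one hydrogen on C4. Each reaction energy is the difference between the separate, relaxed molecules of the two sides: what the product side has, less what the reactant side has; the geometries, the harmonic frequencies and the energies all come from one level, B3LYP-D3(BJ)/def2-SVP in the gas phase; the class is one in which one molecule becomes two; free energies are for ideal gases at 298.15 K, each species at 1 atm. A correction of -15.7 kcal/mol leads from this step's reaction energy of 9.8 kcal/mol in electronic energy to -5.9 kcal/mol in free energy. One molecule ends as two, so vibration has turned into free motion: the entropy term alone comes to -13.6 kcal/mol; beside the entropy term stands -2.1 kcal/mol of zero-point energy and thermal enthalpy. Over all 8,144 computed steps in which one molecule becomes two, whatever their class, none larger than 24 non-hydrogen atoms, the median of the corrections is -15.1 kcal/mol and four in five fall between -17.1 kcal/mol and -13.3 kcal/mol; without a class to go by, the estimate is the electronic reaction energy less 15.1 kcal/mol, give or take 2.0 kcal/mol. That margin comes from the steps counted, most of which lose a small molecule, and does not hold for every class: many steps that split a molecule take off about 18 kcal/mol. Set apart as this class, 93 counted steps show a median correction of -15.5 kcal/mol, with -17.1 kcal/mol to -14.4 kcal/mol for four in five; the step told here stands inside that range. To estimate the reaction energy in free energy of a further step of this class, take 15.5 kcal/mol off its electronic reaction energy and allow 1.6 kcal/mol (how far that range reaches from its median); both margins are on the correction between the two kinds of energy, neither on the level's own error. For this step the count of molecules alone leads to -5.3 kcal/mol, the calculation to -5.9 kcal/mol: a gap of 0.6 kcal/mol, inside the count's margin of 2.0 kcal/mol. The class's rule on this step: 9.8 kcal/mol less 15.5 kcal/mol gives -5.7 kcal/mol, 0.2 kcal/mol from the computed -5.9 kcal/mol, inside the class's margin of 1.6 kcal/mol; of the two the class's rule lands nearer.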